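`CC[C:9]#[N+:8][N-:5]C.OC[C:3]#[CH:2]>>CC[c:9]1[n:8][n:5](C)[c:3](CO)[cH:2]1`

`CC[C:9]#[N+:8][N-:5]C.CS[C:3]#[CH:2]>>CC[c:9]1[n:8][n:5](C)[c:3](SC)[cH:2]1`

The pair shown is made of two reactions of a single class: each time, from left to right as drawn, a 1,3-dipolar cycloaddition of a nitrile imine to an alkyne.

The single change between the two structures is the group on C3: a hydroxymethyl group in the hydroxymethyl member, a methylthio group in the methylthio member. In each member the left-hand side holds two separate molecules: the same nitrile imine, with an ethyl group on C9 and a methyl group on N5, and a terminal alkyne, whose triple bond joins C3 to C2, with hydrogen on C2. The right-hand side holds one molecule, with a five-membered ring of three carbon and two nitrogen atoms, in the sequence C9, N8, N5, C3, C2. Two new bonds stand on that side in both members: C9-C2 forms, and N5-C3 forms. The triple bonds C9-N8 and C2-C3 of the left-hand side are gone as triple bonds, and each of these atom pairs stays joined as a ring bond. The changed group is bonded directly to C3, an atom whose bonds change, on both sides of each reaction: through its methylene carbon in the hydroxymethyl member, through sulfur in the methylthio member. On the right-hand side C3 lies between N5 and C2.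

At neither level is a structure relaxed again: reactants and products stand as optimised at B3LYP-D3(BJ)/def2-SVP; which member has the lower, that is the more negative, reaction energy is said only for differences above 1.0 kcal/mol; a reaction energy is, for both members, the difference between the separate, relaxed molecules of the two sides, left-hand side subtracted from right-hand side; neither the kind of energy nor the medium changes: each number is an electronic reaction energy in the gas phase.

At B3LYP-D3(BJ)/def2-SVP, -114.9 kcal/mol is computed as the reaction energy of the hydroxymethyl member, -111.6 kcal/mol as that of the methylthio member: the hydroxymethyl member is lower in reaction energy by 3.3 kcal/mol.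

The hydroxymethyl member has a reaction energy of -115.4 kcal/mol at ωB97M-V/def2-TZVP, the methylthio member one of -113.0 kcal/mol, so that the hydroxymethyl member lies 2.4 kcal/mol lower.

The difference, the methylthio member's reaction energy less the hydroxymethyl member's, is what a formal exchange would cost or give: the methylthio member's reaction forwards together with the hydroxymethyl member's backwards.

The hydroxymethyl member's reaction energy shifts by -0.5 kcal/mol between B3LYP-D3(BJ)/def2-SVP and ωB97M-V/def2-TZVP; the methylthio member's shifts by -1.4 kcal/mol; the difference between the two changes by 0.9 kcal/mol, from +3.3 kcal/mol to +2.4 kcal/mol.

Within the class (190 counted pairs from 199 reactions), by size, reaction energies shift by 2.0 kcal/mol in the median and differences change by 0.4 kcal/mol; eight in ten differences change by no more than 1.1 kcal/mol; ranking is possible at B3LYP-D3(BJ)/def2-SVP for 136 pairs: at ωB97M-V/def2-TZVP the ranking comes out the same in 126, opposite in none, too close to call in 10; this pair was itself counted for the class.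

In the case of one more pair from this class, take the difference at ωB97M-V/def2-TZVP to be its value at B3LYP-D3(BJ)/def2-SVP: within 1.1 kcal/mol of that value eight times out of ten; of the 136 ranked pairs the ranking survives in 126; for a single reaction energy the median shift is 2.0 kcal/mol: at least twice a difference's 0.4 kcal/mol; the 1.1 kcal/mol reflects how the differences scatter, not how accurate either level is.

This pair: a change of 0.9 kcal/mol in the difference, within the 1.1 kcal/mol that covers eight pairs in ten; the ranking is the same both times: the hydroxymethyl member lies lower at B3LYP-D3(BJ)/def2-SVP and at ωB97M-V/def2-TZVP.

How often such an estimate holds was counted on some computed cases of the class; for further cases it may hold less often.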